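The question is which bonds have to be made and broken in `C[C:3](=[O:2])[CH:5]=[C:4]=[O:7].CS[C:8]#[CH:10]>>CS[c:8]1[c:4](=[O:7])[cH:5][c:3](C)[o:2][cH:10]1`, and what barrier the calculation gives for this step. The step drawn here, read from left to right, is a [4+2] cycloaddition of an alpha-oxoketene with an alkyne to a 4H-pyran-4-one. Bonds O2-C10 and C4-C8 have to be made; the remaining changes are changes of bond order between atoms that stay joined, and no atom leaves. The chain of four atoms O2, C3, C5, C4 comes from `C[C:3](=[O:2])[CH:5]=[C:4]=[O:7]`. There O2 is the ketone oxygen, double-bonded to C3; C3 also carries a methyl group and is joined by a single bond to C5; C5 carries one hydrogen and is double-bonded to C4; and C4 is the ketene carbon, double-bonded to O7 as well. The unit of two atoms C8, C10 comes from `[CH:10]#[C:8]SC`, where a triple bond joins them. C8 carries a methylthio group through its sulfur, and C10 is the terminal alkyne carbon with one hydrogen. The new bonds join the ends of these two units: the ketone oxygen O2 bonds to the hydrogen-bearing C10, and the ketene carbon C4 bonds to the sulfur-bearing C8. C3-C5 rises to a double bond. O2-C3 drops to a single bond, and so does C5-C4. C10-C8 is drawn as a double bond in the product. The product `CS[c:8]1[cH:10][o:2][c:3](C)[cH:5][c:4]1=[O:7]` has one new six-membered ring of O2, C3, C5, C4, C8 and C10, with O2 as its ring oxygen; in it C3 bears the methyl group, C8 the methylthio group, C5 and C10 one hydrogen each, and C4 bears O7 as a carbonyl oxygen. Gas phase, electronic energies, barriers from the separated molecules; the geometries come from B3LYP-D3(BJ)/def2-SVP. This step's barrier is 14.9 kcal/mol at B3LYP-D3(BJ)/def2-SVP and 23.1 kcal/mol at ωB97M-V/def2-TZVP: it moves by +8.2 kcal/mol. For that change the class's median is +7.4 kcal/mol over 127 steps computed alike; eight of ten lie between +6.1 kcal/mol and +8.2 kcal/mol; this step lies at the upper edge of that span. The barrier at B3LYP-D3(BJ)/def2-SVP with the class's median added came within 1.3 kcal/mol of the barrier at ωB97M-V/def2-TZVP in eight of ten or more of these steps: allow for as much on a next step of the class. For this step too the sum came within the allowance: 22.3 kcal/mol, 0.8 kcal/mol from its barrier at ωB97M-V/def2-TZVP; taken as it is, the barrier at B3LYP-D3(BJ)/def2-SVP misses that at ωB97M-V/def2-TZVP by 8.2 kcal/mol; this step is itself among the 127 steps counted.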